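The drawn structure `[NH:6]([c:2]1[n:5](CC)c(-c2ccc(OC)cc2)cn1)[C:4]([c:8]1[cH:7]cc(F)cc1)=[O:3]` opens at an ethyl group on N5, a nitrogen of an imidazole ring. The ring carbon beside N5 on one side carries a phenyl ring with a methoxy group at its para position. On the other side of N5 lies C2, the ring carbon between the ring's two nitrogens, and C2 bears the amide nitrogen N6. N6 holds H6 and is bonded to the carbonyl carbon C4, which carries O3 and, through C8, a phenyl ring with fluorine para to C8. The step is a rotation about the bond from carbon to nitrogen in an N-aryl amide. At the N6 end of C4-N6 sit C2 and H6; at the C4 end sit O3 and C8. Both energies and geometries were produced by OrbMol v2, which is a neural network potential. The drawing gives connectivity alone and leaves every angle about these bonds open. Which neighbour on N6 lies on the side of O3 at each end of the motion? Does N6 fold as it passes the saddle point? Do the imidazole and the fluorophenyl ring stay still, or do they turn with it? What does the crossing cost?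

The side of O3 is held by C2 before the turn and by H6 after the turn. Before the turn the dihedral angle O3-C4-N6-H6 is about -175°, at the transition state 69°, after the turn about 0°. The dihedral angle O3-C4-N6-C2 runs from about -15° through -58° in the transition state to about -145°. At the saddle point C2 and H6 straddle the carbonyl plane and lean toward O3. C4-N6 is 1.37 Å before the turn, 1.45 Å in the transition state and 1.39 Å after the turn. The sum of the three bond angles at N6 moves from 356° through about 335° at the transition state to 353°. Attention now moves outward to the rings. A turn about C2-N6 comes with the motion. The departure from flat about C2-N6 reads about 80° in the transition structure, against about 70° before the turn and about 40° after the turn. C4-C8 turns as well on the way. Before the turn the tilt about C4-C8, counted from flat, is about 30°, at the transition state about 10°, after the turn about 40°. The potential imitates ωB97M-V with def2-TZVPD. The energies of these three points complete the walk. The zero is the starting minimum, with gas-phase electronic energy. The path from the starting minimum crosses a 14.3 kcal/mol barrier. One initial conformer lies behind the barrier. The end lies 5.5 kcal/mol above the start, leaving 8.8 kcal/mol for the reverse step. Only one of the two paths over the top was followed.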